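In `CS[C:5]([O:7][CH2:4][C:8](c1ccccn1)=[CH2:6])=[S:1]>>CS[C:5](=[O:7])[S:1][CH2:6][C:8](c1ccccn1)=[CH2:4]`, one bond has to be made, S1-C6, and one has to be broken, O7-C4. The step drawn here, read from left to right, is a concerted [3,3] rearrangement of an O-allylic thiono compound to the S-allylic thiolo compound. In the reactant, C5 bears three groups: the sulfur S1, joined to it by a double bond; the oxygen O7, joined to it by a single bond; and a methylthio group. O7 links C5 to the methylene carbon C4, which is bonded in turn to C8. C8 carries no hydrogen: it is joined by a double bond to the terminal methylene carbon C6, and it bears a pyridine ring, attached through the ring carbon next to the nitrogen. The atoms S1, C5, O7, C4, C8 and C6 form an open chain in the reactant, with S1 and C6 at its two ends. At the saddle point, these six reacting atoms form a ring, and its shape is a chair. Across the same atoms, C5-O7 rises to a double bond, S1-C5 drops to a single bond, C4-C8 rises to a double bond and C8-C6 drops to a single bond. New in the product are a carbonyl group at C5, a sulfur S1 that links C5 to the methylene carbon C6, and a terminal methylene at C4, joined to C8 by a double bond. In this class one molecule passes through the saddle point; level, geometries and harmonic frequencies: B3LYP-D3(BJ)/def2-SVP; an ideal gas, 298.15 K, 1 atm; barriers count from the reactant at its lowest located minimum. The Gibbs free energy of activation is the electronic barrier plus the changes in zero-point energy and thermal enthalpy, plus the entropy term, which is minus the temperature times the change in entropy. -1.2 kcal/mol: that is the correction of this step, whose barrier is 24.9 kcal/mol in electronic energy and 23.7 kcal/mol in free energy. Four in five of 236 counted steps of the class show a correction from -1.6 kcal/mol to -0.1 kcal/mol, median -0.9 kcal/mol; this step's correction lies inside that range. For a further step of the class: its electronic barrier less 0.9 kcal/mol, margin 0.8 kcal/mol: enough in at least four of five counted steps. Here: 24.9 kcal/mol less 0.9 kcal/mol leaves 24.0 kcal/mol, against 23.7 kcal/mol computed: 0.3 kcal/mol apart, inside the margin.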